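`[N-:1]=[N+:8]=[O:6].C[C:7]#[C:5]c1ccco1`

A methyl group sits on C7 and a furan ring on C5, the two carbons of the triple bond in `[N-:1]=[N+:8]=[O:6].C[C:7]#[C:5]c1ccco1>>C[c:7]1[n:1][n:8][o:6][c:5]1-c1ccco1`. As drawn, from left to right, this step is a 1,3-dipolar cycloaddition of nitrous oxide to an alkyne. The furan ring is joined to C5 through the carbon beside its own ring oxygen. Nitrous oxide is drawn as a chain of three atoms: N1 at one end with the negative formal charge, N8 in the middle with the positive one, and O6 at the other end with no formal charge. Those two ends are what the alkyne picks up. O6 forms a new bond to C5, the carbon carrying the furan ring, and N1 forms a new bond to C7, the carbon carrying the methyl group. With O6-C5 and N1-C7 in place, a five-membered ring closes through O6, N8, N1, C7 and C5. The product carries no formal charges. O6-N8, drawn double in nitrous oxide, drops to a single bond. C5-C7, drawn triple in the alkyne, is a ring bond in the product. Every barrier is taken from the separated molecules; the geometries are those optimised in the gas phase, and a solvent model enters by single-point energies on them; one level serves throughout, B3LYP-D3(BJ)/def2-SVP, and the energies are electronic. This step's barrier stands at 24.7 kcal/mol in the gas phase and at 26.0 kcal/mol in a conductor-like polarizable continuum model of acetonitrile; the shift with the change of medium is +1.3 kcal/mol. In the class as counted, 99 steps, the median shift of the barrier is +1.7 kcal/mol; eight of ten lie between +1.3 kcal/mol and +2.3 kcal/mol; this step is one of the counted; it lies at the lower edge of that span. Where a further step of this class comes in, the class's rule gives that step's barrier in the conductor-like model of acetonitrile as the one in the gas phase plus 1.7 kcal/mol; the margin that goes with the estimate is 0.6 kcal/mol, the farthest that the span runs from its median; the margin is as wide as the shift scatters in the class and says nothing of a model's accuracy. Worked through for this step, 24.7 kcal/mol plus 1.7 kcal/mol equals 26.4 kcal/mol; the calculation in the conductor-like model of acetonitrile gives 26.0 kcal/mol, and that leaves 0.4 kcal/mol, inside the margin; had nothing been added, 1.3 kcal/mol would lie between the two.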